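Let us start at the reactant end, with the two imines drawn next to each other and every bond still as drawn. On the left we have `[H]/[N:9]=[CH:2]/C`, on the right `C[C:8](=[NH:6])[CH3:3]`, and the product we are heading for is `C[C:8]([NH:6][CH:2](C)[NH2:9])=[CH2:3]`.

We read the changes straight off the drawings. H3 sits on the methyl carbon C3 of the ketimine. C3-H3 breaks, and H3-N9 forms on the nitrogen of the aldimine. The ketimine nitrogen N6 attaches to the aldimine carbon, so N6-C2 forms. Around these three events the multiple bonds shift: C3-C8 rises to a double bond, C8-N6 drops to a single bond, and C2-N9 drops to a single bond. We count the atoms involved, namely C3, H3, N9, C2, N6 and C8, and they make a ring of six atoms at the transition state.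

What do we want to know? Where on the path does the transition state lie? Does the new carbon-nitrogen bond keep pace with the hydrogen transfer? How high is the barrier?

Two conventions go on the board now. For the energies, the level is B3LYP-D3(BJ)/def2-SVP in the gas phase and the energies are given in electronic energy, unless something else is named; a barrier is counted from the complex of the two partners. For the bonding, charges are IAO charges and bond orders are Wiberg bond orders in the IAO basis.

Now we walk along the path. We pick a point on the way up and look at where H3 stands between C3 and N9, and at the gap between N6 and C2: 24% into the stretch of the path in which the bonds change, the electronic energy at B3LYP-D3(BJ)/def2-SVP in the gas phase stands at 25.9 kcal/mol above the complex of the two partners; H3-N9 is 1.48 Å long (bond order 0.25), N6-C2 is 2.36 Å long (0.12), C3-H3 is 1.26 Å long (0.64).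

Where is the top? The calculation says that the transition state comes at 34% of the stretch of the path in which the bonds change. As for its height, the calculation gives a 33.2 kcal/mol barrier in electronic energy above the complex of the two partners at B3LYP-D3(BJ)/def2-SVP in the gas phase. On the same geometries, the calculation gives a 39.6 kcal/mol barrier in electronic energy above the complex of the two partners at ωB97M-V/def2-TZVP//B3LYP-D3(BJ)/def2-SVP in the gas phase.

Beyond the top, the thing to watch is the pair N6 and C2, and whether C3 still holds any of H3. We choose a point on the product side: 74% into the stretch of the path in which the bonds change, the electronic energy at B3LYP-D3(BJ)/def2-SVP in the gas phase stands at 20.5 kcal/mol above the complex of the two partners; H3-N9 is 1.02 Å long (bond order 0.87), N6-C2 is 1.92 Å long (0.65), C3-H3 is 2.17 Å long (0.03).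

That leaves the question of sequence between the hydrogen arriving on N9 and the carbon-nitrogen link. Each change has a midpoint that we can mark on the board. For the hydrogen, H3-N9 reaches half of its change at 31% of the stretch of the path in which the bonds change. For the heavy-atom bond, N6-C2 reaches half of its change at 55% of that stretch. The calculation's own verdict on the two is that along the path N6-C2 lags behind H3-N9.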